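`Cl[c:5]1o[cH:7][cH:1][cH:8]1.C1CC1[CH:6]=[O:2]`

Take the ring of six atoms in which the bonds change: C5, C8, C1, C7, O2 and C6. Here is the reaction as drawn: `Cl[c:5]1o[cH:7][cH:1][cH:8]1.C1CC1[CH:6]=[O:2]>>Cl[C@:5]12O[C@H:7]([CH:1]=[CH:8]1)[O:2][C@H:6]2C1CC1`. As drawn, from left to right, this step is a hetero-Diels-Alder reaction of a diene with a heterodienophile.

What stands on the left? Two molecules: a furan, which is the diene, with its carbons running C5, C8, C1, C7, and an aldehyde, the heterodienophile, with its double bond between C6 and O2. What stands on the right? One molecule, a bicycle in which the furan oxygen bridges C5 and C7 across a six-membered ring.

Which bonds are new? C5-C6 forms, joining a furan carbon to the aldehyde carbon, and C7-O2 forms, joining the other furan carbon next to the ring oxygen to the aldehyde oxygen. You will find two new bonds here, and no bond breaks outright. Inside the furan, C5-C8 drops to a single bond, C1-C7 drops to a single bond, and C8-C1 rises to a double bond. In the aldehyde, C6-O2 drops to a single bond.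

What sits at the reacting atoms? C5 carries the chlorine, C7 a hydrogen, and C6 a hydrogen and the cyclopropyl group. In the product as drawn, C5, C6 and C7 are stereocentres.

Everything here is at B3LYP-D3(BJ)/def2-SVP in the gas phase, the geometries and harmonic frequencies too; for both reaction energies the reactant side's energy is taken off the product side's: a difference between the separate, relaxed molecules of the two sides; the class is one in which two molecules become one; 298.15 K, every species an ideal gas at 1 atm. This step's reaction energy: 6.3 kcal/mol in electronic energy, 23.7 kcal/mol in free energy; the correction is +17.4 kcal/mol. By itself the entropy term is +15.1 kcal/mol: of two molecules' translation and rotation only one molecule's is left in the product; zero-point energy and thermal enthalpy make up the other +2.3 kcal/mol of the correction. Over all 22,021 computed steps in which two molecules become one, whatever their class, none larger than 28 non-hydrogen atoms, +18.1 kcal/mol is the median correction, and from +16.1 kcal/mol to +19.7 kcal/mol lie four in five; a step of an unknown class can go by this: add 18.1 kcal/mol to its electronic reaction energy, give or take 2.0 kcal/mol. The margin is too narrow for some kinds of joining, though, whose correction is only about 15 kcal/mol. Among 648 counted steps of this class the median correction is +18.7 kcal/mol; +17.1 kcal/mol to +19.4 kcal/mol holds four in five; this step lies inside that range. On a further step of the class the estimate of the reaction energy in free energy is its electronic reaction energy plus 18.7 kcal/mol, give or take 1.6 kcal/mol (how far that range reaches from its median); what the margin covers is the correction's spread, not the error of a reaction energy. This step by the coarser rule: 24.4 kcal/mol, against 23.7 kcal/mol from the calculation, a gap of 0.7 kcal/mol, inside that rule's margin of 2.0 kcal/mol. By the class's median, 6.3 kcal/mol plus 18.7 kcal/mol, the estimate for this step is 25.0 kcal/mol: a gap of 1.3 kcal/mol to the computed 23.7 kcal/mol, inside the class's margin of 1.6 kcal/mol; here the coarser rule comes nearer.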